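`CC(=O)OC[C:3](/[CH:8]=[N:7]/C)=[N+:5]=[N-:9]`

Look at C3 in the drawn reactant. It carries a methylene group, and that methylene is tied through oxygen to an acetyl group, so the ester group stands on the carbon next to C3. C3 also carries the diazo unit, with N5 bonded to C3 and N9 at the open end, and it is bonded to C8. C8 bears one hydrogen and a double bond to N7, and N7 bears a methyl group. Formal charges sit on the diazo unit alone: plus on N5, minus on N9. The reacting chain thus runs N9, N5, C3, C8, N7, and its two ends are N9 and N7.

The step as drawn is `CC(=O)OC[C:3](/[CH:8]=[N:7]/C)=[N+:5]=[N-:9]>>CC(=O)OC[c:3]1[cH:8][n:7](C)[n:9][n:5]1`.

The step drawn here, read from left to right, is a ring closure of an alpha-diazoimine to a 1,2,3-triazole.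

Compare the two sides. N7 and N9 share no bond on the left and are bonded on the right, so N7-N9 is the new bond, and it closes the chain into a ring. The drawn product has a five-membered ring, with the methyl group on a ring nitrogen and the methylene with its ester group on a ring carbon. Nothing leaves and nothing is added: both sides hold the same atoms. C8-C3, N7-C8 and N5-N9 are present on both sides, and all three end up as ring bonds. C8 keeps its hydrogen.

The structures leave open how the energy runs on the way from the left side to the right, and where on that way the transition state stands. For what comes, unless something else is named, an energy here is an electronic energy at B3LYP-D3(BJ)/def2-SVP in the gas phase, and a barrier is counted from the minimum at the reactant end of the path. Also, by bond order is meant the Wiberg bond order in the IAO basis.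

How many stages does the path run through? The path has a single stage.

The pair to watch is N7 and N9, the two ends of the chain. 1% into the stretch of the path in which the bonds change, the electronic energy at B3LYP-D3(BJ)/def2-SVP in the gas phase stands at 4.7 kcal/mol above the minimum at the reactant end of the path; N7-N9 is 2.65 Å long (bond order 0.13).

Where on the path does the transition state lie? The transition state comes at 28% of the stretch of the path in which the bonds change. Judged by how far the bond changes have come, the transition state is early.

And how high does it stand? The calculation gives a barrier of 6.1 kcal/mol in electronic energy above the minimum at the reactant end of the path at B3LYP-D3(BJ)/def2-SVP in the gas phase. Beside it stands a barrier of 8.2 kcal/mol in electronic energy above the minimum at the reactant end of the path at ωB97M-V/def2-TZVP//B3LYP-D3(BJ)/def2-SVP in the gas phase.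

What do N7 and N9 show past the transition state? 52% into the stretch of the path in which the bonds change, the electronic energy at B3LYP-D3(BJ)/def2-SVP in the gas phase stands at 4.4 kcal/mol above the minimum at the reactant end of the path; N7-N9 is 2.03 Å long (bond order 0.52). At 52% of that stretch the path is not yet at its end: the energy there lies 28.6 kcal/mol above the minimum at the product end of the path. The step comes out with a reaction energy of -24.2 kcal/mol in electronic energy between the minima at the two ends of the path at B3LYP-D3(BJ)/def2-SVP in the gas phase.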